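The forecaster could see the structures, the bonds that change, the level and the medium, and it could see no number of the calculation. The reaction as drawn is `CCCC[S:2]C.C=CC[CH2:1][Br:6]>>C=CC[CH2:1][S@+:2](C)CCCC.[Br-:6]`.

As drawn, from left to right, this step is a bimolecular alkylation of a sulfide by an alkyl halide to a sulfonium salt.

Partner A is `CCCC[S:2]C`, which bears S2, and partner B is `C=CC[CH2:1][Br:6]`, which bears C1 and Br6. S2 carries a butyl group and a methyl group. C1 is a methylene carbon that bears Br6, and the same chain ends in a carbon-carbon double bond. Reading the two sides of the drawing, S2-C1 forms and C1-Br6 breaks. Two neutral molecules stand on the left, and a sulfonium cation and a bromide anion stand on the right.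

What would somebody with only these drawings picture for the saddle point? The forecaster reasoned that the sulfur would attack C1 from the back side and push out bromide. It expected a central transition state, with the two bonds changing in a fairly even way.

How long should the two changing bonds be at that point? Bromide was thought to be a good leaving group. The forecaster inferred that C1-Br6 would be stretched well beyond its starting length. The forecaster expected S2-C1 to stay considerably longer than an ordinary carbon-sulfur single bond.

How high should the barrier be? The forecaster judged the sulfur lone pair to be a soft and weak nucleophile. It thought the double bond would act like an ordinary alkyl substituent, since it was not attached to C1. The forecaster reasoned that charge would separate along the path. It expected the medium to solvate the partial charges at the saddle point only imperfectly. Both effects should push the barrier up.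

What sort of path does the calculation trace? The path runs in one stage, through a saddle point with a single imaginary frequency of 379i cm-1.

Next come the lengths, beginning with the breaking bond. The path opens with C1-Br6 measuring 1.99 Å at the reactant end of the path. The optimised structure of the saddle point has C1-Br6 measuring 2.54 Å at the transition state. The forecast of 2.50 Å for C1-Br6 was 0.04 Å too short, which counts as a hit.

The forming bond comes next. The same saddle point shows S2-C1 measuring 2.54 Å. The forecast of 2.45 Å for S2-C1 was 0.09 Å too short, which counts as a hit. The sulfonium cation carries S2-C1 measuring 1.84 Å at the product end of the path.

How far have the two bonds come, then, and where on the path does the saddle point stand? By bond order is meant the Wiberg bond order in the IAO basis, by charge the IAO charge, at B3LYP-D3(BJ)/ma-def2-SVP (with p functions on hydrogen). The saddle point has S2-C1 with a bond order of 0.36 at the transition state and C1-Br6 with a bond order of 0.45. S2-C1 has covered 38% of the way to its product bond order, and C1-Br6 has covered 53% of the way to its product bond order. On average the two forming and breaking bonds stand at 45% of their change in bond order. The blind forecast that the transition state would be central holds: this is a central transition state.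

Where does the charge sit on the way there? The sulfur atom carries 0.02 e on S2 at the reactant end of the path, and the saddle point puts 0.24 e on S2 at the transition state. For the bromine atom the corresponding pair is -0.15 e on Br6 at the reactant end of the path and -0.64 e on Br6 at the transition state.

That leaves the energies. Unless something else is named, an energy here is an electronic energy at ωB97X-D/def2-TZVP on geometries from B3LYP-D3(BJ)/ma-def2-SVP (with p functions on hydrogen) in a conductor-like polarizable continuum model of acetonitrile, and a barrier is counted from the separated molecules; the geometries were optimised in that medium too.

Which pairing of frontier orbitals do the two partners offer? Partner A brings the HOMO of partner A at -6.2 eV at B3LYP-D3(BJ)/ma-def2-SVP (with p functions on hydrogen), and partner B brings the LUMO of partner B at -0.6 eV at B3LYP-D3(BJ)/ma-def2-SVP (with p functions on hydrogen). The gap from the HOMO of partner B to the LUMO of partner A at B3LYP-D3(BJ)/ma-def2-SVP (with p functions on hydrogen), 7.7 eV, is larger than the gap from the HOMO of partner A to the LUMO of partner B at B3LYP-D3(BJ)/ma-def2-SVP (with p functions on hydrogen), 5.7 eV.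

What does the whole step give, from one side of the drawing to the other? The calculation arrives at a -10.1 kcal/mol reaction energy in electronic energy between the separate, relaxed molecules of the two sides at ωB97X-D/def2-TZVP//B3LYP-D3(BJ)/ma-def2-SVP (with p functions on hydrogen) in a conductor-like polarizable continuum model of acetonitrile.

And the barrier itself, the question left open since the drawings? Going from the gas phase to a conductor-like polarizable continuum model of acetonitrile at B3LYP-D3(BJ)/ma-def2-SVP (with p functions on hydrogen), both on the geometries optimised in a conductor-like polarizable continuum model of acetonitrile, in electronic energy, lowers the barrier, counted from the separated molecules, by 7.1 kcal/mol. Across the functionals, the barrier in electronic energy above the separated molecules in a conductor-like polarizable continuum model of acetonitrile, always with the saddle point and the minima on both sides as optimised at B3LYP-D3(BJ)/ma-def2-SVP (with p functions on hydrogen), comes to 11.2 kcal/mol at B3LYP-D3(BJ)/ma-def2-SVP (with p functions on hydrogen), 11.4 kcal/mol at B3LYP-D3(BJ)/def2-TZVP, 18.0 kcal/mol at M06-2X/def2-TZVP, 17.6 kcal/mol at ωB97M-V/def2-TZVP and 18.2 kcal/mol at ωB97X-D/def2-TZVP. The blind forecast of 23.0 kcal/mol for the barrier in electronic energy above the separated molecules at ωB97X-D/def2-TZVP//B3LYP-D3(BJ)/ma-def2-SVP (with p functions on hydrogen) in a conductor-like polarizable continuum model of acetonitrile was 4.8 kcal/mol too high.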